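Which bonds have to be made and broken in `C[Se@:5](=[O:7])[C:2](C)(C)[CH2:9]c1c(F)c(F)c(F)c(F)c1F>>C[Se:5][OH:7].C[C:2](C)=[CH:9]c1c(F)c(F)c(F)c(F)c1F`, and what is each molecule on the two sides of this step?

One bond forms and two break: H9-O7 forms, H9-C9 breaks and C2-Se5 breaks. The step drawn here, read from left to right, is a selenoxide syn elimination. Let us take the left side, which holds one molecule, `C[Se@:5](=[O:7])[C:2](C)(C)[CH2:9]c1c(F)c(F)c(F)c(F)c1F`. Its selenium, Se5, is drawn as a stereocentre, with a double bond to O7, a methyl group, and the bond to C2 that is lost in this step. C2 carries two methyl groups and has no hydrogen of its own. C9 is a methylene carbon, and H9 is one of its two hydrogens. C9 also bears a pentafluorophenyl ring, with fluorine on all five ring carbons open to it.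

The right side holds two molecules. In `C[Se:5][OH:7]`, the former H9 now stands on O7, the link between selenium and oxygen is drawn single, and Se5 is no longer drawn as a stereocentre. Its bond partners are O7 and a methyl group, and the bond to carbon C2 is gone. The other molecule, `C[C:2](C)=[CH:9]c1c(F)c(F)c(F)c(F)c1F`, is an alkene, and C9-C2 rises to a double bond. One end of that double bond, C2, has two methyl groups. The other end, C9, has the fluorinated ring and the one hydrogen left to it.

Geometries, harmonic frequencies and energies are all computed at B3LYP-D3(BJ)/def2-SVP in the gas phase; the class is one in which one molecule becomes two; a reaction energy here is the product side's energy less the reactant side's, taken between the separate, relaxed molecules of the two sides; each species counts as an ideal gas at 1 atm, 298.15 K. The electronic reaction energy of this step, 1.3 kcal/mol, becomes -14.5 kcal/mol in free energy: the correction amounts to -15.8 kcal/mol. One molecule ends as two, so vibration has turned into free motion: the entropy term alone comes to -14.2 kcal/mol; the rest of the correction, -1.6 kcal/mol, is zero-point energy and thermal enthalpy. Leaving the class aside and counting all 8,144 computed steps in which one molecule becomes two, none larger than 24 non-hydrogen atoms, the corrections centre on a median of -15.1 kcal/mol, with four in five between -17.1 kcal/mol and -13.3 kcal/mol; where no class is known, take 15.1 kcal/mol off the electronic reaction energy and keep a margin of 2.0 kcal/mol. That margin comes from the steps counted, most of which lose a small molecule, and does not hold for every class: many steps that split a molecule take off about 18 kcal/mol. In this class by itself 106 steps are counted: a median correction of -15.1 kcal/mol, with four in five from -16.4 kcal/mol to -14.1 kcal/mol; the step told here stands inside that range. To estimate the reaction energy in free energy of a further step of this class, take 15.1 kcal/mol off its electronic reaction energy and allow 1.3 kcal/mol, that range's farthest reach from its median; a margin here is on the correction alone, not on the reaction energy's own accuracy. This step by the coarser rule: -13.8 kcal/mol, against -14.5 kcal/mol from the calculation, a gap of 0.7 kcal/mol, inside that rule's margin of 2.0 kcal/mol. By the class's rule the estimate is 1.3 kcal/mol less 15.1 kcal/mol, or -13.8 kcal/mol: a gap of 0.7 kcal/mol to the computed -14.5 kcal/mol, inside that rule's margin of 1.3 kcal/mol; the two estimates are equally close.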